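`c1cc([C:4]2=[CH:6][C:7](=[O:3])[C:8](=[O:1])[O:9]2)co1`

Reading the drawing first: a furan ring hangs on C4, right at the reacting atoms, in `c1cc([C:4]2=[CH:6][C:7](=[O:3])[C:8](=[O:1])[O:9]2)co1>>c1cc([C:4]([CH:6]=[C:7]=[O:3])=[O:9])co1.[C-:8]#[O+:1]`. The step drawn here, read from left to right, is a loss of carbon monoxide from a furan-2,3-dione to an alpha-oxoketene. The left side is one molecule, with a five-membered ring made of C4, C6, C7, C8 and O9. C8 carries O1 as a carbonyl oxygen and sits between C7 and the ring oxygen O9. C7 carries O3 as a second carbonyl oxygen. C6 bears one hydrogen, and C4 bears the furan ring, attached through a furan carbon one atom removed from the furan oxygen. The right side is two molecules. One is a chain: carbonyl carbon C4 with O9 and the furan ring on it, linked through C6 and its hydrogen to the ketene carbon C7 with O3. The other is carbon monoxide, made of C8 and O1. Two bonds break, O9-C8 and C8-C7, and C8 is an end of both. No new link appears between atoms that were apart on the left. O9-C4 rises to a double bond, C7-C6 rises to a double bond, and C6-C4 drops to a single bond. C8-O1, drawn double on the left, is drawn triple on the right. Each reaction energy is taken between the separate, relaxed molecules of the two sides; all energies are electronic energies in the gas phase; one set of geometries, optimised at B3LYP-D3(BJ)/def2-SVP, serves both levels. This step's reaction energy is 22.8 kcal/mol at B3LYP-D3(BJ)/def2-SVP and 16.1 kcal/mol at B3LYP-D3(BJ)/def2-TZVP; the shift is -6.7 kcal/mol. Among the 350 steps counted for this class, the shift has a median of -6.6 kcal/mol, eight of ten from -7.7 kcal/mol to -6.1 kcal/mol; this step is among those counted and lies inside that span. As to a further step of the class, the class's rule gives its reaction energy at B3LYP-D3(BJ)/def2-TZVP as the one at B3LYP-D3(BJ)/def2-SVP less 6.6 kcal/mol; the margin is 1.1 kcal/mol, as far as that span reaches from the median; such a margin covers the move from one level to the other and says nothing of the error left at the second. On this step: 22.8 kcal/mol less 6.6 kcal/mol gives 16.2 kcal/mol, where B3LYP-D3(BJ)/def2-TZVP gives 16.1 kcal/mol, 0.1 kcal/mol away, inside the margin.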